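The question is which bonds change in `CCC[C:7]1([N+:2](C)(C)[O-:6])CC[CH2:3]1>>CCC[C:7]1=[CH:3]CC1.C[N:2](C)[OH:6]`, and what stands at the reacting atoms on each side. The reactant `CCC[C:7]1([N+:2](C)(C)[O-:6])CC[CH2:3]1` is a cyclobutane ring. C7 carries a propyl chain and N2, and its ring neighbour C3 is a methylene carbon that bears H3. N2 holds two methyl groups and O6, with a formal positive charge on N2 and a formal negative charge on O6. As drawn, from left to right, this step is a Cope elimination. The product side has two separate neutral molecules. One is `CCC[C:7]1=[CH:3]CC1`, a cyclobutene with the propyl chain on C7. The other is `C[N:2](C)[OH:6]`, dimethylhydroxylamine, in which N2 bears O6 and O6 bears the former H3. H3 passes from C3 to O6: H3-O6 is the new bond, and H3-C3 is lost. C7-N2 breaks, and O6, which takes up H3, belongs to the group that leaves C7. H3 and N2 therefore depart from adjacent ring atoms. C3-C7 rises to a double bond inside the ring, with one hydrogen on C3. The formal charges on N2 and O6 are gone on the product side. The two levels differ in how the energy is computed, not in the structures: the geometries are those of B3LYP-D3(BJ)/def2-SVP; by reaction energy is meant the difference between the separate, relaxed molecules of the two sides; the energies are electronic, in the gas phase. At B3LYP-D3(BJ)/def2-SVP this step's reaction energy is 10.1 kcal/mol; at B3LYP-D3(BJ)/def2-TZVP it is 6.8 kcal/mol, a shift of -3.3 kcal/mol. In this class, with 81 steps counted, the median shift is -3.1 kcal/mol, with eight of ten between -4.4 kcal/mol and -2.0 kcal/mol; this step, not one of those counted, lies inside that span. For a further step in this class, take 3.1 kcal/mol off the value at B3LYP-D3(BJ)/def2-SVP, and the result estimates that step's reaction energy at B3LYP-D3(BJ)/def2-TZVP, usually to within 1.3 kcal/mol, as far as that span reaches from the median; such a margin covers the move from one level to the other and says nothing of the error left at the second. Applied to this step, the rule turns 10.1 kcal/mol into 7.0 kcal/mol (less 3.1 kcal/mol); at B3LYP-D3(BJ)/def2-TZVP the calculation gives 6.8 kcal/mol; the difference, 0.2 kcal/mol, is inside the margin; if the 3.1 kcal/mol is left out, the gap comes to 3.3 kcal/mol.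

How often such an estimate holds was counted on some computed cases of the class; for further cases it may hold less often.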